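How high is the barrier for this step, and what does its transition state look like?

Let us begin with what the forecaster could see. It had the two structures, the bonds that change, the level, the medium and the questions to answer. It could see no number from the calculation, and that part of the story comes later. The reaction as drawn is `C[Si](C)(C)C[C:3]#[C:6][CH2:8][O:4][C:1](C)=[CH2:2]>>C[Si](C)(C)C[C:3]([CH2:2][C:1](C)=[O:4])=[C:6]=[CH2:8]`.

The step drawn here, read from left to right, is a propargyl Claisen-type [3,3]-sigmatropic rearrangement to an allene.

Read the left side atom by atom. O4 is bonded to C1 and to C8. C1 carries a methyl group and a double bond to the methylene carbon C2. C8 is attached to C6, and C6 is joined to C3 by a triple bond. C3 carries the trimethylsilylmethyl group.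

Now read the right side. C2-C3 is a new bond, and O4-C8 is lost. C1-O4 rises to a double bond, which gives a methyl ketone, and C2-C1 drops to a single bond. C8-C6 rises to a double bond, C6-C3 drops from a triple to a double bond, and C3, C6 and C8 make up the allene. The reacting atoms C2, C1, O4, C8, C6 and C3 form a ring of six atoms at the transition state.

From these structures the forecaster built its case for the barrier. The forecaster expected the trimethylsilylmethyl group on C3 to help, because its silicon should stabilise the partial positive charge thought to develop with the stretching of O4-C8. It reasoned, mistakenly, that the methyl group on C1, which is in fact a weak electron donor, would stabilise the negative character growing on the oxygen fragment. It reasoned that the alkyne would make the cyclic array less comfortable than an allyl fragment would, and that this would offset part of the gain. The forecaster concluded that the barrier would still come out below that of the parent system.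

The forecaster pictured a stretched O4-C8 and a C2-C3 that would still be long. It expected moderate progress of a similar degree in both events, and it concluded that the transition state would be central.

Now to the calculation, and to the energies. The level is PBE0-D3(BJ)/def2-TZVP//B3LYP-D3(BJ)/def2-SVP in the gas phase, the energies are given in electronic energy with zero-point energy and a barrier is counted from the minimum at the reactant end of the path, unless something else is named.

The climb from the ether is a barrier of 23.1 kcal/mol at PBE0-D3(BJ)/def2-TZVP//B3LYP-D3(BJ)/def2-SVP in the gas phase, in electronic energy with zero-point energy, above the minimum at the reactant end of the path.

The blind forecast of 26.5 kcal/mol for the barrier in electronic energy with zero-point energy above the minimum at the reactant end of the path at PBE0-D3(BJ)/def2-TZVP//B3LYP-D3(BJ)/def2-SVP in the gas phase was 3.4 kcal/mol too high.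

The ketone and allene at the far end of the path come with a -23.7 kcal/mol reaction energy at PBE0-D3(BJ)/def2-TZVP//B3LYP-D3(BJ)/def2-SVP in the gas phase, in electronic energy with zero-point energy, between the minima at the two ends of the path.

Next comes the path itself. Along the path the bonds change in one stage. The transition state has a single imaginary frequency of 521i cm-1, and of the stretching of the two forming and breaking bonds in the imaginary mode, O4-C8 makes up 61%.

For the breaking bond, the optimised structures have O4-C8 at 1.42 Å at the reactant end of the path and O4-C8 at 1.82 Å at the transition state.

The forecast of 1.95 Å for O4-C8 was 0.13 Å too long, which counts as a hit.

The new bond shows C2-C3 at 1.53 Å at the product end of the path and C2-C3 at 2.20 Å at the transition state.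

The forecast of 2.25 Å for C2-C3 was 0.05 Å too long, which counts as a hit.

Lengths alone leave the electronic picture open, so we need a scale for the bonds. Here the bond orders are of Wiberg's kind, in the IAO basis and the charges are IAO charges, at B3LYP-D3(BJ)/def2-SVP.

In the ring, the calculation has a bond order of 0.33 for C2-C3 at the transition state and a bond order of 0.50 for O4-C8. Around C1 stand a bond order of 1.33 for C1-O4 and a bond order of 1.48 for C2-C1. Along the chain of three carbons stand a bond order of 1.39 for C8-C6 and a bond order of 2.33 for C6-C3.

C2-C3 has made 34% of its change in bond order, and O4-C8 has made 47% of its change in bond order. The two forming and breaking bonds have made 40% of their change in bond order on average, and the step has a synchronicity of 0.84 at the transition state.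

As to the look of the transition state, the blind forecast that the transition state would be central holds: the saddle point is central.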